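Notes to self, structures first: `C[C:1]([CH:4]=[CH2:7])=[CH2:5].CC[C:3]#[C:6]C(=O)C(F)(F)F>>CC[C:3]1=[C:6](C(=O)C(F)(F)F)[CH2:7][CH:4]=[C:1](C)[CH2:5]1`. C1 bears the methyl group and lies next to the methylene end C5; C4 lies between C1 and the other methylene end, C7. On the alkyne, C3 carries an ethyl group, and C6 carries a carbonyl group that bears a trifluoromethyl group. Two bonds form, C7-C6 and C5-C3, and at the transition state the reacting atoms form a ring of six atoms. C4-C1 rises to a double bond, while C7-C4 and C1-C5 drop to a single bond. C6-C3 goes from triple to double.

As drawn, from left to right, this step is a Diels-Alder reaction with an alkyne as the dienophile. Turning an acyl group about its bond to the alkyne carbon can give more than one saddle point, and only one of them is given here, so its barrier is not shown to be the lowest; a check of eight reactions of amide, aldehyde, trifluoromethyl ketone and diester alkynes (b3lyp-d3bj with def2-svp, up to five starts each) found two to four, the two lowest about the same in height on six, close on two.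

From the structures, the forecaster reasoned that the trifluoromethyl ketone on C6 would strongly activate the alkyne. The ethyl group on C3 was thought to offset that slightly. The methyl group on C1 should help as well, and the barrier should come in below that of butadiene with an unactivated alkyne. For the whole step, the forecaster expected a strongly exothermic change, and it reasoned that alkyne cycloadditions release more than alkene ones.

Now the height of the saddle point. Energies are given in electronic energy at ωB97M-V/def2-TZVP//B3LYP-D3(BJ)/def2-SVP in the gas phase and a barrier is counted from the separated molecules, unless something else is named. The climb comes out as a 17.7 kcal/mol barrier at ωB97M-V/def2-TZVP//B3LYP-D3(BJ)/def2-SVP in the gas phase, in electronic energy, above the separated molecules. Concerning that climb, the blind forecast of 21.0 kcal/mol for the barrier in electronic energy above the separated molecules at ωB97M-V/def2-TZVP//B3LYP-D3(BJ)/def2-SVP in the gas phase was 3.3 kcal/mol too high.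

Next, the kinds of energy, one at a time. Going on from the bare electronic energy, next comes an 18.7 kcal/mol barrier at ωB97M-V/def2-TZVP//B3LYP-D3(BJ)/def2-SVP in the gas phase, in electronic energy with zero-point energy, above the separated molecules. Enthalpy brings an 18.2 kcal/mol barrier at ωB97M-V/def2-TZVP//B3LYP-D3(BJ)/def2-SVP in the gas phase, in enthalpy, above the separated molecules.

The free energy of activation is the difference in Gibbs free energy between the saddle point and the chosen starting point, the quantity that enters a rate expression. The calculation has a 32.1 kcal/mol barrier at ωB97M-V/def2-TZVP//B3LYP-D3(BJ)/def2-SVP in the gas phase, in free energy (harmonic, 1 atm), above the separated molecules. The treatment of the low modes gives a 32.7 kcal/mol barrier at ωB97M-V/def2-TZVP//B3LYP-D3(BJ)/def2-SVP in the gas phase, in free energy (low modes after Grimme, 1 atm), above the separated molecules. The other standard state gives a 30.2 kcal/mol barrier at ωB97M-V/def2-TZVP//B3LYP-D3(BJ)/def2-SVP in the gas phase, in free energy (harmonic, 1 M), above the separated molecules. With both changes in place, the step stands at a 30.8 kcal/mol barrier at ωB97M-V/def2-TZVP//B3LYP-D3(BJ)/def2-SVP in the gas phase, in free energy (low modes after Grimme, 1 M), above the separated molecules.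

Up to here every barrier is counted from the separated molecules. The other starting point is the complex of the two partners, the minimum at the reactant end of the path. From that minimum, the computed climb is a 20.1 kcal/mol barrier at ωB97M-V/def2-TZVP//B3LYP-D3(BJ)/def2-SVP in the gas phase, in electronic energy, above the complex of the two partners. Enthalpy there gives a 19.5 kcal/mol barrier at ωB97M-V/def2-TZVP//B3LYP-D3(BJ)/def2-SVP in the gas phase, in enthalpy, above the complex of the two partners. Free energy gives a 22.9 kcal/mol barrier at ωB97M-V/def2-TZVP//B3LYP-D3(BJ)/def2-SVP in the gas phase, in free energy (harmonic, 1 atm), above the complex of the two partners. The other standard state gives a 22.9 kcal/mol barrier at ωB97M-V/def2-TZVP//B3LYP-D3(BJ)/def2-SVP in the gas phase, in free energy (harmonic, 1 M), above the complex of the two partners.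

The geometry level has its own gap between the two zeros. Counted from the complex of the two partners the barrier in electronic energy at B3LYP-D3(BJ)/def2-SVP in the gas phase is 4.3 kcal/mol higher than counted from the separated molecules. The depth of the complex is no sharp number here: in a double-zeta basis close partners borrow each other's basis functions, and that lowers both the complex and the transition state by a few kcal/mol against the separated molecules.

Now where the step leads. The two sides have a reaction energy of -63.7 kcal/mol at ωB97M-V/def2-TZVP//B3LYP-D3(BJ)/def2-SVP in the gas phase, in electronic energy, between the separate, relaxed molecules of the two sides. The blind forecast of -50.0 kcal/mol for the reaction energy in electronic energy between the separate, relaxed molecules of the two sides at ωB97M-V/def2-TZVP//B3LYP-D3(BJ)/def2-SVP in the gas phase was 13.7 kcal/mol too high. The path has a reaction energy of -61.2 kcal/mol at ωB97M-V/def2-TZVP//B3LYP-D3(BJ)/def2-SVP in the gas phase, in electronic energy, between the minima at the two ends of the path. The geometry level has a reaction energy of -62.2 kcal/mol at B3LYP-D3(BJ)/def2-SVP in the gas phase, in electronic energy, between the minima at the two ends of the path.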